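When this sulfine meets this triple bond, which alkyne carbon bonds to the sulfine's carbon, and which to its oxygen? Before any answer can be trusted, the structures have to be read. The sulfine is `C/[C:6](C(=O)C(F)(F)F)=[S+:1]\[O-:8]`: C6 carries a methyl group and a trifluoroacetyl group and is double-bonded to S1, and S1 carries O8, drawn with the negative charge while S1 bears the positive one. The alkyne is `FC(F)(F)C[C:7]#[CH:5]`: C5 is its terminal carbon, with the hydrogen, and C7 carries the trifluoroethyl group.

Two ways of pairing them are to be weighed. One way runs `C/[C:6](C(=O)C(F)(F)F)=[S+:1]\[O-:8].FC(F)(F)C[C:7]#[CH:5]>>C[C@:6]1(C(=O)C(F)(F)F)[S:1][O:8][CH:5]=[C:7]1CC(F)(F)F`. C6-C7 forms and O8-C5 forms, and a ring of five atoms closes through S1, with the trifluoroethyl group on the carbon bonded to C6. The substituted carbon at carbon path: this sulfine has two forms, and this step starts from the one with the larger group on carbon across from the oxygen; its barrier and reaction energy count from that form alone. The other way runs `C/[C:6](C(=O)C(F)(F)F)=[S+:1]\[O-:8].FC(F)(F)C[C:7]#[CH:5]>>C[C@:6]1(C(=O)C(F)(F)F)[S:1][O:8][C:7](CC(F)(F)F)=[CH:5]1`. C6-C5 forms and O8-C7 forms, and again a ring of five atoms closes, now with the trifluoroethyl group on the carbon bonded to O8. The substituted carbon at oxygen path: this sulfine has two forms, and this step starts from the one with the larger group on carbon across from the oxygen; its barrier and reaction energy count from that form alone. In both rings, C6-S1 drops to a single bond and C5-C7 drops from a triple to a double bond.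

What has to be known, then? How long are the new bonds at each saddle point? What barrier does each path show from the same starting molecules? What, at those saddle points, tells them apart?

Geometry comes first. Each saddle point has the reacting atoms in a ring of five atoms, and each is s-cis at the non-reacting carbonyl group on C6. How long are the forming bonds there? One path has C6-C7 at 2.25 Å and O8-C5 at 2.06 Å at the transition state of the substituted carbon at carbon path. The other has C6-C5 at 2.20 Å and O8-C7 at 2.14 Å at the transition state of the substituted carbon at oxygen path.

Lengths leave the energies open. To compare energies, the convention must be stated: unless something else is named, barriers are counted from the separated molecules and given in electronic energy, in the gas phase, at ωB97M-V/def2-TZVP//B3LYP-D3(BJ)/def2-SVP. What barrier, then, belongs to each path? From the substituted carbon at carbon path to the substituted carbon at oxygen path the barrier in electronic energy above the separated molecules at ωB97M-V/def2-TZVP//B3LYP-D3(BJ)/def2-SVP in the gas phase goes down by 2.0 kcal/mol, from 25.5 kcal/mol to 23.5 kcal/mol. Which path does that gap point to? The substituted carbon at oxygen path is favoured over the substituted carbon at carbon path, of the paths computed.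

A gap still needs inspecting at its source, and the saddle points themselves are the place to look. The charges are IAO charges and the bond orders are of Wiberg's kind, in the IAO basis, at B3LYP-D3(BJ)/def2-SVP. Where along the paths do they lie? The transition state is early in both paths. Within one of them, do the two new bonds keep pace? At the transition state of the substituted carbon at carbon path, C6-C7 and O8-C5 are about equally far along.

Next come the charges, atom by atom, beginning at the sulfine's carbon. The charge on C6 at the transition state of the substituted carbon at carbon path, -0.18 e, and that at the transition state of the substituted carbon at oxygen path, -0.17 e, are about the same. The sulfine's oxygen is the next thing to check: the charge on O8 at the transition state of the substituted carbon at carbon path, -0.64 e, is more positive than that at the transition state of the substituted carbon at oxygen path, -0.67 e. That leaves the two alkyne carbons, which meet their new partners in opposite pairings. One path shows a charge of -0.06 e on C7 at the transition state of the substituted carbon at carbon path and a charge of -0.10 e on C5. The other shows a charge of -0.22 e on C5 at the transition state of the substituted carbon at oxygen path and a charge of 0.06 e on C7.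

Past the saddle points, what of the two products? The reaction energy in electronic energy between the separate, relaxed molecules of the two sides at ωB97M-V/def2-TZVP//B3LYP-D3(BJ)/def2-SVP in the gas phase on the substituted carbon at oxygen path, -52.1 kcal/mol, is lower than that on the substituted carbon at carbon path, -50.9 kcal/mol. One check remains: how do the two barriers stand at the level used for the geometries? The barrier in electronic energy above the separated molecules at B3LYP-D3(BJ)/def2-SVP in the gas phase on the substituted carbon at oxygen path, 13.3 kcal/mol, is lower than that on the substituted carbon at carbon path, 14.9 kcal/mol.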